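I begin with the drawing: `C1(=O)S[C@H](Cc2ccc(cc2)O[c:3]2[cH:7][c:6](C)c(c(C)c2)C#N)C(=O)N1.[CH3:1]>>[C:3]1(Oc2ccc(C[C@@H]3C(=O)NC(=O)S3)cc2)[C@H:7]([CH3:1])[C:6](=C(C(=C1)C)C#N)C`. The forecaster thought of a methyl radical adding to a ring carbon that bears only hydrogen. C7 should turn from planar to tetrahedral, and the odd electron should spread across the ring.

In kind, the step is an attack of a small carbon radical on a ring carbon of a six-membered aromatic ring.

I read the labels. C7 carries a hydrogen. It stands between C3, which bears the ether oxygen, and C6, which bears a methyl group. C7-C1 forms. C7-C3 and C6-C7 each drop to a single bond in the product as drawn. That drawing puts the odd electron on C3.

Now the height of the barrier. The forecaster reasoned that the main cost should be partial disruption of the aromatic ring. A fairly strong new bond should offset that cost. The forecaster judged that the aryloxy oxygen would help the developing radical at C3. It thought the methyl on C6 would give slight help too. The forecaster argued that the cyano group would make the ring poorer in electrons and modestly favour attack by the methyl radical. Against that, the two groups flanking C7 should exact a small penalty. The forecaster judged that the remote ring portion would play almost no direct role. It concluded that the benefits and the penalty would roughly cancel. The barrier should then be close to that for methyl addition to plain benzene.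

Now the forming bond. The forecaster reasoned that an exothermic step should have an early transition state with a long forming bond. It expected C7-C1 there to be typical of an early carbon radical addition to an aromatic ring.

I turn to the calculation. Counting starts at the separate molecules, in gas-phase electronic energy. Geometries and energies are those of OrbMol v2, which is a neural network potential.

I take the energy. The step needs a barrier of 7.2 kcal/mol. The blind guess of 8.0 kcal/mol for the barrier came out 0.8 kcal/mol too high. The path was traced from a single starting conformer.

I compare the two sides. Here I note a reaction energy of -17.8 kcal/mol between the separate, relaxed molecules of both sides.

Next I look at the ring bonds around the attacked carbon. The computation returns a C7-C3 length of 1.39 Å at the start of the path and a C6-C7 distance of 1.38 Å in the path's first minimum. Beside them I set a C7-C3 distance of 1.41 Å in the transition state and a C6-C7 distance of 1.41 Å at the transition state. Then come a C7-C3 distance of 1.49 Å at the end of the path, a C6-C7 distance of 1.50 Å at the path's product end and a C7-C1 distance of 1.55 Å at the end of the path.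

One length remains, the one I care about most. The saddle point shows C7-C1 of length 2.19 Å in the transition state. The forecast of 2.28 Å for C7-C1 proved 0.09 Å too long. The potential was fitted to ωB97M-V in def2-TZVPD. To agree with DFT on like steps, the energy of the separated reactants was raised by four tenths of a kcal/mol.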